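`[CH2:7]=[S+:8][O-:3].C/[CH:9]=[CH:1]\c1ccncc1`

Which bonds have to be made and broken among C7, C9, O3 and C1 in `[CH2:7]=[S+:8][O-:3].C/[CH:9]=[CH:1]\c1ccncc1>>C[C@H:9]1[CH2:7][S:8][O:3][C@H:1]1c1ccncc1`?

As drawn, from left to right, this step is a 1,3-dipolar cycloaddition of a sulfine (a thiocarbonyl oxide) to an alkene.

Two new bonds stand on the product side: C7-C9 and O3-C1. No pair of bonded atoms comes apart in the drawing. C7-S8 drops to a single bond, and C9-C1 drops to a single bond.

What are the two molecules on the left? The sulfine is a three-atom chain: its methylene end, C7, is doubly bonded to S8, which carries a formal positive charge, and S8 is singly bonded to O3, which carries a formal negative charge. The alkene has its double bond between C9 and C1, and its two substituents are drawn cis.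

What sits at the reacting atoms? C7 bears two hydrogens. C9 bears a methyl group and one hydrogen. C1 bears one hydrogen and a pyridine ring, attached through the ring carbon opposite the nitrogen.

What is the molecule on the right? It is a neutral, saturated five-membered ring, made up of C1, C9, C7, S8 and O3, and it carries no formal charges. C9 and C1 are stereocentres, each with its configuration specified in the drawing.

One set of geometries, optimised at B3LYP-D3(BJ)/def2-SVP, serves both levels; electronic energies in the gas phase are used throughout; reaction energies are differences between the separate, relaxed molecules of the two sides.

From B3LYP/def2-SVP to B3LYP-D3(BJ)/def2-SVP this step's reaction energy goes from -37.2 kcal/mol to -44.6 kcal/mol; the shift is -7.4 kcal/mol.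

Over 512 counted steps of this class, the shift has its median at -9.6 kcal/mol; -11.6 kcal/mol to -7.4 kcal/mol holds eight of ten; this step is among those counted and lies at the upper end of that span.

For a further step in this class, the class's rule gives its reaction energy at B3LYP-D3(BJ)/def2-SVP as the one at B3LYP/def2-SVP less 9.6 kcal/mol, allowing 2.2 kcal/mol, that span's farthest reach from its median; what the margin covers is the shift's spread among the counted steps, not the error of either level.

Applied to this step, the rule turns -37.2 kcal/mol into -46.8 kcal/mol (less 9.6 kcal/mol), against -44.6 kcal/mol at B3LYP-D3(BJ)/def2-SVP, 2.2 kcal/mol away, inside the margin. Oxidised sulfur needs a larger basis than def2-SVP. This step's reaction energy is better taken from ωB97M-V/def2-TZVP, which on the same geometries gives -36.5 kcal/mol.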